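The substrate is a vinyl propargyl ether whose alkyne carries a trifluoroacetyl group; the product is an allene bearing that same acyl group and an acetaldehyde side chain.

`O=C(C(F)(F)F)[C:5]#[C:8][CH2:7][O:2][CH:4]=[CH2:3]>>O=C(C(F)(F)F)[C:5]([CH2:3][CH:4]=[O:2])=[C:8]=[CH2:7]`

As drawn, C3-C5 forms and O2-C7 breaks, and the reacting atoms close a ring of six atoms at the transition state.

The Wiberg bond orders (IAO basis, at B3LYP-D3(BJ)/def2-SVP) of the bonds that change, each at the reactant end of the path, at the transition state and at the product end: C3-C5 0.00, 0.42, 0.98; O2-C7 0.95, 0.81, 0.00; C4-O2 1.06, 1.25, 1.95; C7-C8 1.05, 1.15, 2.00; C3-C4 1.88, 1.49, 0.97; C8-C5 2.71, 2.19, 1.77.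

C3 is the terminal methylene carbon of the vinyl group and C5 the alkyne carbon next to the ketone, while O2-C7 is the bond from the ether oxygen to the propargylic methylene group. For these two bonds the calculation finds that of the bonds that form or break, C3-C5, which forms, has come furthest at the transition state, 42% of its change in bond order, and O2-C7, which breaks, least, 15%.

C3-C5 makes up 96% of the stretching of the two forming and breaking bonds in the transition state's imaginary mode (392i cm-1): the largest share.

In e, and once more in the order reactant end of the path, transition state, product end, the labelled atoms bear these IAO charges, at B3LYP-D3(BJ)/def2-SVP: C3 -0.39, -0.32, -0.29; C4 0.07, 0.14, 0.27; O2 -0.32, -0.30, -0.36; C7 -0.05, -0.07, -0.30; C8 0.03, -0.12, 0.08; C5 -0.09, -0.08, -0.09.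

C8 is the alkyne carbon attached to the propargylic methylene group; in the product it stands as the central carbon of the allene, between C5 and C7. In the computed charges, of the three places it is at the transition state that C8 is most negative: by 0.15 e against the reactant end of the path, by 0.20 e against the product end.

The Wiberg orders of an atom's own changing bonds, summed at the reactant end of the path, then at the transition state, then at the product end: C8 (C7-C8 and C8-C5): 3.76, 3.34, 3.77, with its lowest value at the transition state.

Where a labelled atom with two or more changing bonds is more negative at the transition state than at either end of the path, the sum of these bonds' orders is lowest at the transition state, by 0.10 or more against both ends, in 95 of every 100 such atoms in the steps computed for this set as this one was, neither lowest nor highest by that much in 5, and highest in 0; C8 belongs to the 95 with the lowest sum at the transition state.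

For the rearrangement of the vinyl ether into the allenyl aldehyde the computed path has a barrier in electronic energy above the reactant at its lowest located minimum at ωB97M-V/def2-TZVP//B3LYP-D3(BJ)/def2-SVP in the gas phase that comes to 26.6 kcal/mol.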